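`O=[N+]([O-])c1cccc([S@@:8]([CH2:6][CH:4]=[CH2:7])=[O:1])c1`

C7-O1 has to be made and C6-S8 has to be broken in `O=[N+]([O-])c1cccc([S@@:8]([CH2:6][CH:4]=[CH2:7])=[O:1])c1>>O=[N+]([O-])c1cccc([S:8][O:1][CH2:7][CH:4]=[CH2:6])c1`. As drawn, from left to right, this step is a [2,3]-sigmatropic rearrangement of an allylic sulfoxide or selenoxide (the Mislow-Evans type). On the left stands an allyl sulfoxide with S8 as its stereocentre. S8 carries O1, the allyl group through its methylene carbon C6, and a benzene ring with a nitro group meta to the sulfur. Along the allyl chain, C6 is joined to C4, which bears one hydrogen, and C4 is double-bonded to the terminal methylene C7. On the right stands an allyl sulfenate ester: S8 has two neighbours, the ring carbon and O1, and O1 links on to the allyl chain through C7. New on the product side is the C7-O1 bond; gone is the C6-S8 bond. C4-C6 rises to a double bond, with C6 as the terminal methylene. C7-C4 drops to a single bond, and S8-O1 drops to a single bond as well. At the transition state the reacting atoms form a ring of five atoms: S8, C6, C4, C7 and O1. The product as drawn has no stereo mark at S8. All energies are electronic energies in the gas phase; both levels are run on one set of geometries, from B3LYP-D3(BJ)/def2-SVP; a reaction energy is the difference between the reactant and the product, each at its lowest located minimum. This step's reaction energy is -10.2 kcal/mol at B3LYP-D3(BJ)/def2-SVP and -0.3 kcal/mol at ωB97M-V/def2-TZVP; the shift is +9.9 kcal/mol. Among the 191 steps counted for this class, the median shift is +8.4 kcal/mol, with eight of ten between +2.1 kcal/mol and +10.9 kcal/mol; this step is among those counted and lies inside that span. On a further step of the class, add 8.4 kcal/mol to its reaction energy at B3LYP-D3(BJ)/def2-SVP to estimate the one at ωB97M-V/def2-TZVP; 6.3 kcal/mol is the margin (how far that span reaches from its median); that margin is on the change of level alone; in this class the margin exceeds half of the median shift (6.3 kcal/mol against 8.4 kcal/mol): eight of ten counted steps shift the same way, by anything from +2.1 kcal/mol to +10.9 kcal/mol, so the rule gives the direction rather than the size. This step by the rule: -10.2 kcal/mol plus 8.4 kcal/mol comes to -1.8 kcal/mol; the value computed at ωB97M-V/def2-TZVP is -0.3 kcal/mol, a gap of 1.5 kcal/mol, inside the margin; taken over unchanged, the value at B3LYP-D3(BJ)/def2-SVP would lie 9.9 kcal/mol from the one at ωB97M-V/def2-TZVP. In solution an allylic sulfoxide is as a rule more stable than its sulfenate, so that rearrangement usually runs slightly uphill.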